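We change one thing. On the methylene bonded to the carbonyl carbon, the aldehyde of the fluoro member, `O=CCF`, carries a fluorine, and the aldehyde of the difluoromethyl member, `O=CCC(F)F`, carries a difluoromethyl group in that place. The diene `C1=CC2(C=C1)CC2` is common to both.

Let us write out the fluoro reaction in full: `C1CC12[CH:4]=[CH:3][CH:9]=[CH:6]2.FC[CH:7]=[O:1]>>FC[C@@H:7]1[C@H:4]2C3(CC3)[C@H:6]([CH:9]=[CH:3]2)[O:1]1`. Two bonds form, C4-C7 and C6-O1. C7-O1 drops to a single bond, C3-C9 rises to a double bond, and C4-C3 and C9-C6 drop to single bonds. The difluoromethyl reaction is drawn with the same labels. The swap sits on the atom next to C7, and C7 is an atom that takes a new bond.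

What does the swap do to the barrier? How far has each new bond come at each transition state? Where does each step end?

We start with the barrier, and our footing is this: unless something else is named, an energy here is an electronic energy at ωB97M-V/def2-TZVP on geometries from B3LYP-D3(BJ)/def2-SVP in the gas phase and a barrier is counted from the separated molecules. In the calculation, from the difluoromethyl member to the fluoro member the barrier in electronic energy above the separated molecules at ωB97M-V/def2-TZVP//B3LYP-D3(BJ)/def2-SVP in the gas phase goes down by 1.4 kcal/mol, from 19.8 kcal/mol to 18.4 kcal/mol.

Now we look at the two transition states. At each one the reacting atoms form a ring of six atoms, endo. For progress along a bond, the bond orders are of Wiberg's kind, in the IAO basis, at B3LYP-D3(BJ)/def2-SVP. The new bond at C7 is C4-C7, the atom nearest the swap, and the new bond at O1 is C6-O1. Which of these two has come further in each member? The optimised structures answer it: C4-C7 is further along than C6-O1 at the transition state of the difluoromethyl member, and C4-C7 is further along than C6-O1 at the transition state of the fluoro member.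

Now we set the members side by side, bond by bond: the two members are about the same in the C4-C7 distance, the C6-O1 distance, the share of its change in bond order that C4-C7 has made and the share of its change in bond order that C6-O1 has made, all at the transition state. And where on the path does each saddle point stand? Here the transition state is central in both members.

The fluoro step ends at `FC[C@H]1O[C@H]2C=C[C@@H]1C21CC1`, and the difluoromethyl step ends at `FC(F)C[C@H]1O[C@H]2C=C[C@@H]1C21CC1`. For these two endpoints, as computed, the reaction energy in electronic energy between the separate, relaxed molecules of the two sides at ωB97M-V/def2-TZVP//B3LYP-D3(BJ)/def2-SVP in the gas phase for the difluoromethyl member, -10.6 kcal/mol, and that for the fluoro member, -10.9 kcal/mol, are about the same.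

What of the barriers at the geometry's own level? The calculation has it that the barrier in electronic energy above the separated molecules at B3LYP-D3(BJ)/def2-SVP in the gas phase for the fluoro member, 14.6 kcal/mol, is lower than that for the difluoromethyl member, 16.9 kcal/mol.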